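A: What the forecaster could see was the pair of drawn structures, `C=C[NH:2][O:5][CH3:1]` and `C=C[N@H+:2]([O-:5])[CH3:1]`, the bonds that change, the method and the medium. It saw nothing of the calculation's results.
B: Read me the drawings before anything else.
A: In the reactant the methyl carbon C1 is bonded to O5, and O5 is bonded to N2, which carries a hydrogen and a vinyl group. In the product C1 is bonded to N2, N2 is drawn with a positive formal charge and O5 with a negative one. C1-N2 forms and C1-O5 breaks. C1, N2 and O5 make a ring of three atoms at the saddle point.
B: How did the forecaster argue toward a barrier?
A: The forecaster pictured an internal displacement at a saturated carbon by the nitrogen lone pair. It reasoned that a ring of three atoms would align that lone pair poorly with the breaking bond, and it expected this to be costly. It also thought that the vinyl group would make the nitrogen a weaker nucleophile.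
B: And the look of the transition state?
A: The forecaster reasoned that nothing would stabilise separated charges in the gas phase, so it expected the product to lie above the reactant. From that it expected a late transition state that should look like the product. It guessed that the methyl carbon would sit roughly over the middle of the nitrogen-oxygen bond, with the contact to nitrogen expected to be somewhat longer than the one to oxygen.
B: Now the geometry from the calculation.
A: The saddle point has C1-N2 at 1.83 Å and C1-O5 at 1.92 Å at the transition state.
B: What do bond order and charge mean in what you say next?
A: A definition: by bond order is meant the Wiberg bond order in the IAO basis, by charge the IAO charge, at B3LYP-D3(BJ)/def2-SVP on the data set's geometries. The calculation gives a bond order of 0.48 for C1-N2 at the transition state and a bond order of 0.40 for C1-O5. On how far each has come: C1-N2 has made 51% of its change in bond order, and C1-O5 has made 64% of its change in bond order. For the pair, the two forming and breaking bonds have made 57% of their change in bond order on average, with a synchronicity of 0.89 at the transition state.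
B: And the charges on the three ring atoms?
A: The calculation gives N2 with a charge of -0.05 e at the transition state, C1 with a charge of -0.15 e and O5 with a charge of -0.55 e.
B: Then the energies, with their convention.
A: The convention: unless something else is named, an energy here is an electronic energy at B3LYP-D3/TZVP in the gas phase, and a barrier is counted from the reactant as the data set optimised it on its own. The energies are the RGD1 data set's own, at B3LYP-D3/TZVP; the set assigned the saddle point to this reaction with a trained classifier and reports no path followed from it at a DFT level; bond orders and charges are ours, at B3LYP-D3(BJ)/def2-SVP on the data set's geometries. The calculation gives a barrier of 72.4 kcal/mol in electronic energy at B3LYP-D3/TZVP in the gas phase (above the reactant as the data set optimised it on its own).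
B: How do the two sides compare?
A: The calculation gives a reaction energy of 18.3 kcal/mol in electronic energy at B3LYP-D3/TZVP in the gas phase (between the molecules of the two sides, each as the data set optimised it on its own). For the back reaction it gives a 54.1 kcal/mol reverse barrier in electronic energy at B3LYP-D3/TZVP in the gas phase (above the product as the data set optimised it on its own).
B: Go through the guesses one at a time. The barrier?
A: On the height: the blind forecast of 52.0 kcal/mol for the barrier in electronic energy at B3LYP-D3/TZVP in the gas phase (above the reactant as the data set optimised it on its own) came out 20.4 kcal/mol too low.
B: The forming bond?
A: On its length: the blind forecast of 2.00 Å for C1-N2 at the transition state came out 0.17 Å too long.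
B: The breaking bond?
A: On its length: the forecast of 1.90 Å for C1-O5 came out 0.02 Å too short, which counts as a hit.
B: And where the saddle point lies?
A: On its position: the blind forecast that the transition state would be late does not hold: the saddle point is central.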